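The bonds to be made and broken can be read off `CN1[CH2:9][C:2](c2ccccc2F)=[C:7](C)[CH2:6]1>>Cn1[cH:9][c:2](-c2ccccc2F)[c:7](C)[cH:6]1.[H][H]`: H9-H6 is new, while H9-C9 and C6-H6 are gone.

As drawn, from left to right, this step is a loss of dihydrogen from a five-membered ring (a 1,4-elimination across the ring).

The left side is a single molecule, `C[C:7]1=[C:2](c2ccccc2F)[CH2:9]N(C)[CH2:6]1`, a five-membered ring of four carbons and one nitrogen, with its one ring double bond between C2 and C7. The right side is two molecules: the pyrrole `C[c:7]1[cH:6]n(C)[cH:9][c:2]1-c1ccccc1F` and dihydrogen, `[H][H]`. C9 and C6 are the two methylene carbons of the starting ring, and each carries two hydrogens on the left and one on the right. H9 comes off C9 and H6 comes off C6, and these two hydrogens are bonded to each other in the dihydrogen molecule. The ring nitrogen stands between C9 and C6 and bears a methyl group. C2 carries the fluorophenyl group, with its fluorine on the carbon next to the point of attachment, and C7 carries a methyl group. C9-C2 rises to a double bond, and C7-C6 rises to a double bond. C2-C7 drops to a single bond.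

A reaction energy here is the product side's energy less the reactant side's, taken between the separate, relaxed molecules of the two sides; in this class one molecule becomes two; everything here is at B3LYP-D3(BJ)/def2-SVP in the gas phase, the geometries and harmonic frequencies too; free energies are for ideal gases at 298.15 K, each species at 1 atm. This step's reaction energy: 5.9 kcal/mol in electronic energy, -8.6 kcal/mol in free energy; the correction is -14.5 kcal/mol. -8.8 kcal/mol is the entropy term by itself: splitting one molecule into two trades vibration for translation and rotation; beside the entropy term stands -5.7 kcal/mol of zero-point energy and thermal enthalpy. For the 8,144 computed steps of whatever class in which one molecule becomes two, the largest with 24 non-hydrogen atoms, the correction has a median of -15.1 kcal/mol, and four in five lie between -17.1 kcal/mol and -13.3 kcal/mol; where no class is known, take 15.1 kcal/mol off the electronic reaction energy and keep a margin of 2.0 kcal/mol. The margin is too narrow for some kinds of splitting, though, which take off about 18 kcal/mol. Within the class, over 210 counted steps, the correction has its median at -14.7 kcal/mol; -15.8 kcal/mol to -14.0 kcal/mol holds four of five; this step's own correction lies inside that range. To estimate the reaction energy in free energy of a further step of this class, take 14.7 kcal/mol off its electronic reaction energy and allow 1.1 kcal/mol, as far as that range reaches from the median; it is the correction's spread that the margin measures: how accurate the reaction energy is at this level is another matter. On this step, by the count of molecules alone, 5.9 kcal/mol less 15.1 kcal/mol gives -9.2 kcal/mol, 0.6 kcal/mol from the computed -8.6 kcal/mol: inside the count's margin of 2.0 kcal/mol. Worked with the class's median, 5.9 kcal/mol less 14.7 kcal/mol comes to -8.8 kcal/mol, 0.2 kcal/mol from the computed -8.6 kcal/mol, inside the class's margin of 1.1 kcal/mol; of the two the class's rule lands nearer.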